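`CC(=O)[N-:9][N+:2](C)=[CH2:6].COC[CH:5]=[CH2:1]>>COC[C@H:5]1[N:9](C(C)=O)[N:2](C)[CH2:6][CH2:1]1`

`CC(=O)[N-:9][N+:2](C)=[CH2:6].C1CC1[CH:5]=[CH2:1]>>CC(=O)[N:9]1[N:2](C)[CH2:6][CH2:1][C@@H:5]1C1CC1`

The two reactions shown share their class: either one, taken from left to right as drawn, is a 1,3-dipolar cycloaddition of an azomethine imine to an alkene.

The methoxymethyl member and the cyclopropyl member start from one and the same azomethine imine. On the left-hand side of each reaction stand two separate molecules. One is that azomethine imine, a chain of three atoms: the methylene carbon C6, double-bonded to N2, which bears a methyl group and the positive formal charge, and N9, which bears an acetyl group and the negative formal charge. The other is a terminal alkene, with C1 as its methylene end and C5 as the carbon that bears the substituent. On the right-hand side stands a single molecule, a saturated five-membered ring with no formal charges. Two bonds form, C6-C1 and N9-C5, and they close that ring. C6-N2 drops to a single bond. C1-C5 drops to a single bond. The one group that is changed is the substituent on C5: methoxymethyl in the methoxymethyl member, cyclopropyl in the cyclopropyl member. On each side it sits directly on C5, an atom whose bonds change: on the alkene carbon at the left, and on the ring carbon bonded to N9 at the right.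

The four reaction energies are computed at B3LYP-D3(BJ)/def2-SVP for the gas phase; for both members the reaction energy is taken between the separate, relaxed molecules of the two sides, right-hand side less left-hand side; two reaction energies within 1.0 kcal/mol of each other are too close to call; otherwise the more negative one is named as the lower; the structures of reactants and products were optimised once, at B3LYP-D3(BJ)/def2-SVP, and their harmonic frequencies come from that level too; free energy is meant at 298.15 K, with each molecule as an ideal gas at 1 atm; a product that is one molecule has less free motion than the two reactants had, and only the free energy counts that loss of entropy.

For the reaction energy in electronic energy the calculation returns -52.7 kcal/mol for the methoxymethyl member and -48.9 kcal/mol for the cyclopropyl member; the two differ by 3.8 kcal/mol, with the methoxymethyl member the lower.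

Taken in free energy, the reaction energy is -33.6 kcal/mol in the methoxymethyl member's case and -29.9 kcal/mol in the cyclopropyl member's; the methoxymethyl member's reaction energy is the lower of the two, by 3.7 kcal/mol.

Run the cyclopropyl member's reaction forwards and the methoxymethyl member's backwards, on paper: the energy of that exchange is the cyclopropyl member's reaction energy less the methoxymethyl member's.

The methoxymethyl member's reaction energy shifts by +19.1 kcal/mol between electronic energy and free energy; the cyclopropyl member's shifts by +19.0 kcal/mol; that takes the difference from +3.8 kcal/mol to +3.7 kcal/mol: a change of 0.1 kcal/mol.

In this class, where 113 pairs of 146 reactions are counted, one reaction energy shifts by 18.5 kcal/mol and a pair's difference by 0.6 kcal/mol (median sizes); in eight pairs out of ten the difference changes by 1.0 kcal/mol at most; of 82 pairs with a lower member in electronic energy, that member is still the lower in free energy in 72, the other one in none, and the call is too close in 10; that count includes this pair.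

Looking ahead to the next pair of this class, no correction is applied: the difference in electronic energy is taken over in free energy, and eight times out of ten that misses by 1.0 kcal/mol or less; of the 82 ranked pairs the ranking survives in 72; the 0.6 kcal/mol of a difference compares with 18.5 kcal/mol for a reaction energy on its own: at least double; the accuracy of the harmonic treatment is not what these counts test.

Held against that rule, this pair's difference changes by 0.1 kcal/mol, within the rule's 1.0 kcal/mol; the ranking is the same both times: the methoxymethyl member lies lower in electronic energy and in free energy.

How often such an estimate holds was counted on some computed cases of the class; for further cases it may hold less often.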